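`O=[N+]([O-])c1cccc(-[n:3]2[c:7](=O)[o:1][c:2](-c3ccccc3)[n:5]2)c1`

I look at the drawing first. The reactant has a five-membered ring. C2 carries a phenyl group and sits between O1 and N5. N3 carries a phenyl ring with a nitro group in the meta position. C7 sits between N3 and O1 and carries the carbonyl oxygen. N5 has no substituent and is bonded to N3 and C2.

I write the step down: `O=[N+]([O-])c1cccc(-[n:3]2[c:7](=O)[o:1][c:2](-c3ccccc3)[n:5]2)c1>>O=[C:7]=[O:1].O=[N+]([O-])c1cccc([N-:3][N+:5]#[C:2]c2ccccc2)c1`.

As drawn, from left to right, this step is a loss of carbon dioxide from a 1,3,4-oxadiazol-2(3H)-one to a nitrile imine.

I read the changes off the structures. Two bonds break: C2-O1 and N3-C7. C7-O1 rises to a double bond in the carbon dioxide. In the other product, C2 and N5 are drawn with a triple bond, N5 has a formal positive charge and N3 a formal negative one.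

What should this cost? The forecaster reasoned that forming linear carbon dioxide would push the ring apart. The forecaster judged the remaining three-atom fragment to be a high-energy dipole. It reasoned that the lost ring bonds would be only partly repaid, so the step should be clearly uphill. The forecaster argued that the phenyl group on C2 and the nitrophenyl group on N3 would lower the barrier somewhat. It thought that both ring bonds would still have to stretch in a single transition state. The barrier should then stand above the reaction energy.

Now I need numbers. Before any of them I fix the convention: energies are given in electronic energy at ωB97M-V/def2-TZVP//B3LYP-D3(BJ)/def2-SVP in the gas phase, unless something else is named, and a barrier is counted from the reactant at its lowest located minimum.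

How high is the saddle point? The calculation gives a barrier of 58.7 kcal/mol in electronic energy above the reactant at its lowest located minimum at ωB97M-V/def2-TZVP//B3LYP-D3(BJ)/def2-SVP in the gas phase.

The blind forecast of 42.0 kcal/mol for the barrier in electronic energy above the reactant at its lowest located minimum at ωB97M-V/def2-TZVP//B3LYP-D3(BJ)/def2-SVP in the gas phase came out 16.7 kcal/mol too low.

Next I ask where the count begins. The minimum at the reactant end of the path is a starting point of its own. Counting from there, I write down a barrier of 58.8 kcal/mol in electronic energy above the minimum at the reactant end of the path at ωB97M-V/def2-TZVP//B3LYP-D3(BJ)/def2-SVP in the gas phase.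

Now the method. I keep the geometries and change only the level.

With the saddle point and the minima on both sides kept as optimised at B3LYP-D3(BJ)/def2-SVP, the barrier in electronic energy above the reactant at its lowest located minimum in the gas phase comes to 52.4 kcal/mol at B3LYP-D3(BJ)/def2-SVP, 57.2 kcal/mol at PBE0-D3(BJ)/def2-TZVP, 60.2 kcal/mol at ωB97X-D/def2-SVP and 58.7 kcal/mol at ωB97M-V/def2-TZVP.

I take the shifts one at a time.

Set against B3LYP-D3(BJ)/def2-SVP, PBE0-D3(BJ)/def2-TZVP//B3LYP-D3(BJ)/def2-SVP raises the barrier, counted from the reactant at its lowest located minimum, by 4.8 kcal/mol, both in electronic energy in the gas phase.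

Set against B3LYP-D3(BJ)/def2-SVP, ωB97X-D/def2-SVP//B3LYP-D3(BJ)/def2-SVP raises the barrier, counted from the reactant at its lowest located minimum, by 7.8 kcal/mol, both in electronic energy in the gas phase.

Last, I ask where the step leads.

The path ends with a reaction energy in electronic energy between the minima at the two ends of the path at ωB97M-V/def2-TZVP//B3LYP-D3(BJ)/def2-SVP in the gas phase that comes to 41.1 kcal/mol.

The same path has a reaction energy in electronic energy between the minima at the two ends of the path at B3LYP-D3(BJ)/def2-SVP in the gas phase that comes to 34.8 kcal/mol.

The separated molecules have a reaction energy in electronic energy between the separate, relaxed molecules of the two sides at ωB97M-V/def2-TZVP//B3LYP-D3(BJ)/def2-SVP in the gas phase that comes to 46.1 kcal/mol.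

The blind forecast of 22.0 kcal/mol for the reaction energy in electronic energy between the separate, relaxed molecules of the two sides at ωB97M-V/def2-TZVP//B3LYP-D3(BJ)/def2-SVP in the gas phase came out 24.1 kcal/mol too low.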